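Seeing `C([CH2:7]n1cccn1)/N=C\c1c(O)c(Cl)cc(Cl)c1.O=C1c2c(cccc2)C(=O)[N:4]1[O:2]>>n1n([CH:7]C/N=C\c2c(c(Cl)cc(Cl)c2)O)ccc1.c12C([N:4]([OH:2])C(c2cccc1)=O)=O`, one would expect the oxygen-centred radical of the phthalimide oxyl to be electrophilic and to remove H7 from C7. The drawing shows a hydrogen atom transfer to the phthalimide N-oxyl radical. The forecaster reasoned that the new oxygen-hydrogen bond would be unusually weak for a hydroxyl bond, because delocalisation across nitrogen and oxygen should stabilise the oxyl. It reasoned that the lone pair of the attached ring nitrogen should give C7 some stabilisation. The forecaster judged that lone pair to be only partly available, because it saw the pair tied into the sextet of the pyrazole. The broken carbon-hydrogen bond should therefore stay somewhat stronger than the bond formed. Polar effects were thought to work partly against the step. The forecaster argued that the oxyl would want an electron-rich hydrogen donor, and that the azole nitrogen on C7 would withdraw electrons. Charge transfer into the oxyl at the saddle point should thus be only moderately stabilised. The forecaster assumed that contacts would hold the two partners together, and that part of this binding would be lost at the saddle point. That loss should raise the barrier. The forecaster concluded that this oxyl should react sluggishly. With the broken bond expected to be the stronger, the transition state should be slightly late. H7 should sit a little past the midpoint, and H7-O2 should be the shorter of the two distances.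

Counting starts at the complex of the two partners, with gas-phase electronic energy. A neural network potential named OrbMol v2 gave the energies and structures. The potential aims to copy ωB97M-V/def2-TZVPD. A small network taught on like steps at the potential's target DFT level adjusted the electronic energies and left the geometries unchanged. For this step the calculation returns an activation barrier of 24.6 kcal/mol, and the blind forecast of 15.0 kcal/mol for the barrier came out 9.6 kcal/mol too low. The reaction as drawn carries a 14.1 kcal/mol reaction energy, from one end of the path to the other, the products lying together as one complex. Within the oxyl fragment, the optimised structures have N4-O2 measuring 1.25 Å at the path's start, N4-O2 measuring 1.33 Å at the saddle and N4-O2 measuring 1.36 Å in the path's last minimum. For the bond that breaks, the computed geometry gives a C7-H7 length of 1.09 Å at the path's start. Next comes C7-H7 measuring 1.34 Å in the transition state, and the forecast of 1.29 Å for C7-H7 lay 0.05 Å too short. For the bond that forms, the computation returns H7-O2 measuring 0.97 Å at the path's end. Beside it stands H7-O2 measuring 1.19 Å at the transition state, and the guess of 1.20 Å for H7-O2 ended up 0.01 Å too long. One conformer and arrangement of the partners was followed, and a lower one may exist. Zero-point energy is left out of the electronic energies, and a hydrogen moves in this step.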